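`C[CH:3](O[C:1](NN)=[O:6])[CH2:9][OH:7]`

A hydrazino group and the carbonyl oxygen O6 sit on C1, and C3 bears a methyl group, one hydrogen and the ester oxygen that links it to C1, in the step `C[CH:3](O[C:1](NN)=[O:6])[CH2:9][OH:7]>>C[CH:3]1O[C:1]1(NN)[OH:6].[O:7]=[CH2:9]`. A carbon-carbon bond forms, a hydrogen-oxygen bond forms, a carbon-carbon bond breaks, a hydrogen-oxygen bond breaks, a carbon-oxygen single bond becomes a double bond and a carbon-oxygen double bond becomes a single bond: this step and the other members of its class, steps that start from one molecule, taken from two public data sets and computed anew, share this pattern of bonds. Membership goes by the changing bonds and by which of them share an atom, not by what else the molecule bears; the largest member has 10 non-hydrogen atoms.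

The reactant `C[CH:3]([CH2:9][OH:7])O[C:1](=[O:6])NN` is a hydrazinecarboxylate ester whose alkoxy part carries a free hydroxyl group: C3 is joined to the methylene carbon C9, and C9 bears the hydroxyl oxygen O7 with its hydrogen H7. C1 and C3 are linked through the ester oxygen, so the new C3-C1 bond closes a ring on that oxygen. C3-C9 breaks, which separates C9 and O7 from the rest of the molecule. O7-H7 breaks as well, and the new O6-H7 bond places H7 on the carbonyl oxygen. C9-O7 rises to a double bond, and C1-O6 drops to a single bond. At the saddle point the reacting atoms form a ring of six atoms: C1, C3, C9, O7, H7 and O6.

Two molecules result. What is new in `C[CH:3]1O[C:1]1([OH:6])NN` is a three-membered ring of C1, C3 and the former ester oxygen; C1 now bears the hydroxyl group and the hydrazino group, and C3 the methyl group and one hydrogen. The other product, `[CH2:9]=[O:7]`, is formaldehyde, made of C9 and O7.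

In this class one molecule passes through the saddle point; level, geometries and harmonic frequencies: B3LYP-D3(BJ)/def2-SVP; an ideal gas, 298.15 K, 1 atm; barriers count from the minimum at the reactant end of the path. A free energy of activation holds more than the electronic barrier: the changes in zero-point energy and thermal enthalpy, and the entropy change times minus the temperature. A correction of -2.3 kcal/mol leads from this step's barrier of 78.3 kcal/mol in electronic energy to 76.0 kcal/mol in free energy. In the 162 steps counted for this class the median correction is -2.6 kcal/mol, four in five from -4.0 kcal/mol to -1.5 kcal/mol; this step's correction lies inside that range. A margin of 1.4 kcal/mol around the electronic barrier less 2.6 kcal/mol took in at least four in five of these steps: keep it for a further step. Here: 78.3 kcal/mol less 2.6 kcal/mol leaves 75.7 kcal/mol, against 76.0 kcal/mol computed: 0.3 kcal/mol apart, inside the margin.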